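Which bonds does the step `[N-:1]=[N+:9]=[O:3].COC[CH:6]=[C:2](C)C>>COC[C@@H:6]1[N:1]=[N:9][O:3][C:2]1(C)C` change, and what molecule does it make?

Read from the drawing, C2 of the alkene `COC[CH:6]=[C:2](C)C` carries two methyl groups and no hydrogen, while C6 at the other end of the double bond carries one hydrogen and a methoxymethyl group. The other molecule, `[N-:1]=[N+:9]=[O:3]`, is an open chain of three atoms joined by two double bonds as drawn: N1 at one end with a formal negative charge, N9 in the middle with a formal positive charge, and O3 at the other end. The step drawn here, read from left to right, is a 1,3-dipolar cycloaddition of nitrous oxide to an alkene.

The product side holds one molecule, `COC[C@@H:6]1[N:1]=[N:9][O:3][C:2]1(C)C`, with a ring of five atoms: two carbons, two nitrogens and one oxygen. Two bonds form, and they join the ends of the chain to the ends of the alkene's double bond: O3-C2 forms at the carbon with the two methyl groups, and N1-C6 forms at the carbon with the methoxymethyl group. C2-C6 drops to a single bond, and O3-N9 drops to a single bond. No bond of the left side breaks outright. The formal charges on N1 and N9 stand on the left side alone; the product is drawn with none. C6 becomes a stereocentre, and the product is drawn as one of its two mirror forms, while C2, with its two methyl groups, is no stereocentre.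

For both reaction energies the reactant side's energy is taken off the product side's: a difference between the separate, relaxed molecules of the two sides; the class is one in which two molecules become one; everything here is at B3LYP-D3(BJ)/def2-SVP in the gas phase, the geometries and harmonic frequencies too; 298.15 K, every species an ideal gas at 1 atm. The electronic reaction energy of this step, -11.7 kcal/mol, becomes 3.8 kcal/mol in free energy: the correction amounts to +15.5 kcal/mol. By itself the entropy term is +13.6 kcal/mol: of two molecules' translation and rotation only one molecule's is left in the product; beside the entropy term stands +1.9 kcal/mol of zero-point energy and thermal enthalpy. Over all 22,021 computed steps in which two molecules become one, whatever their class, none larger than 28 non-hydrogen atoms, the corrections have their median at +18.1 kcal/mol; +16.1 kcal/mol to +19.7 kcal/mol holds four in five; for a similar step of a class not counted here: add 18.1 kcal/mol to its electronic reaction energy; margin 2.0 kcal/mol. That count is mostly of cycloadditions, though, and a whole class of any kind can lie outside its margin, often at about 15 kcal/mol. In this class by itself 152 steps are counted: a median correction of +14.3 kcal/mol, with four in five from +13.6 kcal/mol to +15.3 kcal/mol; the step told here stands over that range. The reaction energy in free energy of a further step of this class is estimated by its electronic reaction energy plus 14.3 kcal/mol, the margin being 1.0 kcal/mol, as far as that range reaches from the median; the margins told here describe the correction's spread, not the reaction energy's accuracy. For this step the coarser estimate is 6.4 kcal/mol, the computed value 3.8 kcal/mol: 2.6 kcal/mol away, outside the coarser rule's margin of 2.0 kcal/mol. The class's rule on this step: -11.7 kcal/mol plus 14.3 kcal/mol gives 2.6 kcal/mol, 1.2 kcal/mol from the computed 3.8 kcal/mol, outside the class's margin of 1.0 kcal/mol; on this step the class's rule is the closer of the two.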